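Let us look at what is drawn before we ask anything of the numbers. The reactant `O=[C:4]1[CH2:5][C@H:1]2O[C@@H:9]12` holds a four-membered ring of carbons, and a carbonyl oxygen sits on C4. C5 is a methylene group next to that carbonyl carbon. C1 and C9 each carry one hydrogen, and one oxygen bridges them, so a three-membered ring shares an edge with the four-membered one. In the product `O=[C:4]=[CH:9]O[CH:1]=[CH2:5]` that oxygen is what joins the two parts. Between the two drawings C4-C5 breaks and C1-C9 breaks. C4-C9 rises to a double bond, and C5-C1 rises to a double bond as well.

What would one say from the structures alone? The forecaster reasoned that opening C1-C9 would leave two carbon centres supported by the lone pairs of the bridging oxygen, and that C9 would be helped further by the neighbouring carbonyl group. It reasoned that opening C4-C5 would give an acyl centre and a primary carbon centre with weaker support. The forecaster argued that the oxygen bridge should limit how far C1 and C9 could separate, whereas C4-C5 could stretch freely. It thought that the bond to the carbonyl carbon would be kept longer in a cleavage that makes a ketene. C1-C9 was therefore expected to be further along at the saddle point and to be the longer of the two there. For the barrier, the forecaster thought that the opening of both small rings and the support from oxygen should help, but that the cleavage would remain demanding.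

The energies at ωB97X-D3/def2-TZVP are electronic energies in the gas phase, each side as the set optimised it: the energies and the saddle point come from the data set of Grambow, Pattanaik and Green, which checked that the motion of the imaginary mode fits the bonds that change and reports no path followed down from the saddle point. Ours, at B3LYP-D3(BJ)/def2-SVP on the set's geometries, are the bond orders (Wiberg, IAO basis), the IAO charges and any energy named at that level.

Now we put the reactant beside the saddle point. The optimised reactant has C4-C5 at 1.55 Å in the reactant and C1-C9 at 1.48 Å. At the four-atom ring of the saddle point, C4-C5 at the transition state, 1.92 Å, and C1-C9, 1.93 Å, are about the same. For the bond beside the carbonyl group, the blind forecast of 1.85 Å for C4-C5 at the transition state is 0.07 Å shorter than the calculated value and counts as a hit. On the bridged bond, the forecast of 2.15 Å for C1-C9 is 0.22 Å longer than the calculated value.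

Lengths are one measure and bond orders another. On how far each has come: C4-C5 has made 51% of its change in bond order, and C1-C9 has made 73% of its change in bond order. The blind forecast that C1-C9 would be further along than C4-C5 at the transition state holds: at the transition state, C1-C9 is further along than C4-C5. The two bonds that gain order show a bond order of 1.41 for C4-C9 at the transition state and a bond order of 1.37 for C5-C1. This is a late transition state.

How high is the climb? The calculation finds a barrier above the reactant that comes to 36.7 kcal/mol. Regarding that height, the blind forecast of 50.0 kcal/mol for the barrier lies 13.3 kcal/mol over the calculated value. Setting the two sides against each other, we have a reaction energy that comes to 6.3 kcal/mol. For the way back there is a 30.4 kcal/mol reverse barrier above the product.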